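Notes to self on this pair.

The acetyl member: `CC(=O)[CH:6]=[N+:8]=[N-:1].CC(C)[C:5]#[CH:9]>>CC(=O)[C@H:6]1[N:8]=[N:1][C:5](C(C)C)=[CH:9]1`

The ethyl member: `CC[CH:6]=[N+:8]=[N-:1].CC(C)[C:5]#[CH:9]>>CC[C@H:6]1[N:8]=[N:1][C:5](C(C)C)=[CH:9]1`

The pair shown is made of two reactions of a single class: from left to right as drawn, a 1,3-dipolar cycloaddition of a diazo compound to an alkyne each time.

Same alkyne on the left-hand side of both: C5 carries the isopropyl group, C9 carries a hydrogen, and the triple bond joins them. Same diazo chain beside it, with C6 bonded to N8 and N8 bonded to N1, the positive formal charge on N8 and the negative one on N1. The right-hand side of each is one neutral molecule, a ring of five atoms running C6, N8, N1, C5, C9 and back to C6. Two new bonds: C6-C9 forms and N1-C5 forms. C6-N8 drops to a single bond. C9-C5, triple on the left, is a double bond on the right. As drawn, no bond breaks, and both formal charges are gone.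

The one changed group is the one on C6: acetyl in the acetyl member, ethyl in the ethyl member. C6 is itself an atom whose bonds change, so the group sits directly on such an atom on both sides: on the diazo carbon at the left, on the ring carbon bonded to C9 and N8 at the right.

The structures of reactants and products were optimised once, at B3LYP-D3(BJ)/def2-SVP, and both levels use them; lower means more negative or less positive, and a lower member is named only where the two differ by more than 1.0 kcal/mol; for both members the reaction energy is taken between the separate, relaxed molecules of the two sides, right-hand side less left-hand side; the reaction energies compared are electronic ones, for the gas phase.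

At M06-2X/def2-TZVP the reaction energy of the acetyl member is -44.8 kcal/mol and that of the ethyl member -55.2 kcal/mol: a difference of 10.4 kcal/mol, and the ethyl member lies lower.

For the reaction energy at ωB97M-V/def2-TZVP the calculation returns -50.1 kcal/mol for the acetyl member and -60.0 kcal/mol for the ethyl member, so that the ethyl member lies 9.9 kcal/mol lower.

The difference, the ethyl member's reaction energy less the acetyl member's, is what a formal exchange would cost or give: the ethyl member's reaction forwards together with the acetyl member's backwards.

On going from M06-2X/def2-TZVP to ωB97M-V/def2-TZVP the reaction energy of the acetyl member shifts by -5.3 kcal/mol, the one of the ethyl member by -4.8 kcal/mol; with its sign, the difference is -10.4 kcal/mol before and -9.9 kcal/mol after the change, 0.5 kcal/mol apart.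

For 329 pairs from 315 reactions of the class, a pair's difference changes by a median of 0.4 kcal/mol, against 5.1 kcal/mol for a reaction energy alone, both as sizes; in eight pairs out of ten the change is 0.7 kcal/mol or less; a lower member can be named at M06-2X/def2-TZVP in 261 pairs: at ωB97M-V/def2-TZVP the same member is lower in 254, the other in none, and the call is too close in 7; this pair was itself counted.

Looking ahead to the next pair of this class, the difference at M06-2X/def2-TZVP serves as the estimate at ωB97M-V/def2-TZVP, to within 0.7 kcal/mol eight times out of ten; the ranking is kept in 254 of 261 ranked pairs; single reaction energies are shifted at least twice as much, 5.1 kcal/mol against 0.4 kcal/mol in the median; the counts compare one setting with the other and give no verdict on either level.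

Held against that rule, this pair's difference changes by 0.5 kcal/mol, within the rule's 0.7 kcal/mol; the ranking is the same both times: the ethyl member lies lower at M06-2X/def2-TZVP and at ωB97M-V/def2-TZVP.

How often such an estimate holds was counted on some computed cases of the class; for further cases it may hold less often.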